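In `c1ccc([C:10]([CH:1]=[C:8]=[O:7])=[O:6])cc1.C[C:2](CC(F)(F)F)=[O:3]>>C[C@@:2]1(CC(F)(F)F)[O:6][C:10](c2ccccc2)=[CH:1][C:8](=[O:7])[O:3]1`, the ketene carbon C8 carries O7, and C1 links it to C10, which carries O6 and a phenyl group. In the ketone, C2 carries O3, a methyl group and a methylene group bearing the trifluoromethyl group. Two bonds form, O6-C2 and C8-O3. C2-O3, O6-C10 and C1-C8 each drop to a single bond, and C10-C1 rises to a double bond. The product contains a six-membered ring. The step drawn here, read from left to right, is a [4+2] cycloaddition of an alpha-oxoketene with a carbonyl compound to a 1,3-dioxin-4-one.

The forecaster reasoned that C8 was highly electrophilic. It thought the trifluoromethyl group would pull electron density away and weaken O3 as a donor, which would raise the barrier a little. It expected that same group to make C2 more willing to accept O6. The forecaster concluded that these effects would roughly offset. The barrier should be that of a very reactive ketene meeting a moderately deactivated ketone. The forecaster argued that a cumulene double bond and two carbonyl pi bonds would be traded for two new carbon-oxygen sigma bonds and an enol ether conjugated with an ester. Using up the ketene should be strongly favourable. The forecaster expected a clearly exothermic reaction energy.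

In the calculation, what follows is electronic energy at ωB97M-V/def2-TZVP on geometries from B3LYP-D3(BJ)/def2-SVP in the gas phase wherever nothing else is named, with each barrier counted from the separated molecules. The saddle point of this step lies at a barrier of 3.0 kcal/mol in electronic energy above the separated molecules at ωB97M-V/def2-TZVP//B3LYP-D3(BJ)/def2-SVP in the gas phase. The blind forecast of 15.0 kcal/mol for the barrier in electronic energy above the separated molecules at ωB97M-V/def2-TZVP//B3LYP-D3(BJ)/def2-SVP in the gas phase was 12.0 kcal/mol too high.

Zero-point energy enters with a barrier of 4.7 kcal/mol in electronic energy with zero-point energy above the separated molecules at ωB97M-V/def2-TZVP//B3LYP-D3(BJ)/def2-SVP in the gas phase. Enthalpy comes next, with a barrier of 4.1 kcal/mol in enthalpy above the separated molecules at ωB97M-V/def2-TZVP//B3LYP-D3(BJ)/def2-SVP in the gas phase. Free energy then appears as a barrier of 18.7 kcal/mol in free energy (harmonic, 1 atm) above the separated molecules at ωB97M-V/def2-TZVP//B3LYP-D3(BJ)/def2-SVP in the gas phase. A treatment of the low modes after Grimme gives a barrier of 19.4 kcal/mol in free energy (low modes after Grimme, 1 atm) above the separated molecules at ωB97M-V/def2-TZVP//B3LYP-D3(BJ)/def2-SVP in the gas phase. For dissolved molecules, the standard state of a free energy is a fixed concentration of each species, in place of the fixed pressure used for a gas. On that footing the harmonic treatment gives a barrier of 16.8 kcal/mol in free energy (harmonic, 1 M) above the separated molecules at ωB97M-V/def2-TZVP//B3LYP-D3(BJ)/def2-SVP in the gas phase. The Grimme treatment gives a barrier of 17.5 kcal/mol in free energy (low modes after Grimme, 1 M) above the separated molecules at ωB97M-V/def2-TZVP//B3LYP-D3(BJ)/def2-SVP in the gas phase.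

The reactant end of the path is a minimum of its own, the complex of the two partners, and that offers a second zero for the count. From this complex the climb comes out as a barrier of 11.1 kcal/mol in electronic energy above the complex of the two partners at ωB97M-V/def2-TZVP//B3LYP-D3(BJ)/def2-SVP in the gas phase. The same saddle point has a barrier of 15.6 kcal/mol in free energy (harmonic, 1 atm) above the complex of the two partners at ωB97M-V/def2-TZVP//B3LYP-D3(BJ)/def2-SVP in the gas phase. Counted from the complex of the two partners the barrier in electronic energy at B3LYP-D3(BJ)/def2-SVP in the gas phase is 10.0 kcal/mol higher than counted from the separated molecules. The depth of the complex is no sharp number here: in a double-zeta basis close partners borrow each other's basis functions, and that lowers both the complex and the transition state by a few kcal/mol against the separated molecules.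

Last comes the question of where the step leads. The two sides have a reaction energy of -29.6 kcal/mol in electronic energy between the separate, relaxed molecules of the two sides at ωB97M-V/def2-TZVP//B3LYP-D3(BJ)/def2-SVP in the gas phase. The path has a reaction energy of -19.9 kcal/mol in electronic energy between the minima at the two ends of the path at ωB97M-V/def2-TZVP//B3LYP-D3(BJ)/def2-SVP in the gas phase. The path also has a reaction energy of -19.9 kcal/mol in electronic energy between the minima at the two ends of the path at B3LYP-D3(BJ)/def2-SVP in the gas phase. The blind forecast of -21.0 kcal/mol for the reaction energy in electronic energy between the separate, relaxed molecules of the two sides at ωB97M-V/def2-TZVP//B3LYP-D3(BJ)/def2-SVP in the gas phase was 8.6 kcal/mol too high.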